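In `C[CH:7](C)[CH3:1].N/[CH:5]=[CH:4]\O>>C[C:7](C)=[CH2:1].N[CH2:5][CH2:4]O` the bonds to be made are C5-H1 and C4-H7, and the bonds to be broken are C1-H1 and C7-H7. Steps of two public data sets, computed anew, with the same pattern of forming, breaking and order-changing bonds between the same elements make up its class. The first reactant, `C[CH:7](C)[CH3:1]`, is isobutane, a saturated hydrocarbon of four carbons. Its tertiary carbon, C7, carries H7, the methyl carbon C1 and two further methyl groups, and C1 carries H1 and two further hydrogens. The second reactant, `N/[CH:5]=[CH:4]\O`, is an alkene of two carbons with a different group on each. C5 carries an amino group and one hydrogen, C4 carries a hydroxyl group and one hydrogen, and the two groups are drawn on the same side of the double bond between C5 and C4. Each named hydrogen passes from the hydrocarbon to the alkene: H1 goes from C1 to C5, and H7 goes from C7 to C4. The two carbons that give up a hydrogen are bonded to each other, and so are the two carbons that receive one. At the saddle point the reacting atoms C1, H1, C5, C4, H7 and C7 form a ring of six atoms. C7-C1 rises to a double bond and C5-C4 drops to a single bond. The products are isobutene, `[CH2:1]=[C:7](C)C`, in which C1 is now a methylene end and C7 bears the two remaining methyl groups, and aminoethanol, `N[CH2:5][CH2:4]O`, in which C5 and C4 are methylene carbons bearing the amino and the hydroxyl group. Counted from the separated molecules: electronic energies, gas phase, geometries from B3LYP-D3(BJ)/def2-SVP throughout. Between M06-2X/def2-TZVP and ωB97M-V/def2-TZVP this step's barrier moves by +0.2 kcal/mol: from 57.3 kcal/mol to 57.5 kcal/mol. Of its class 71 steps are computed alike: for them that move has a median of +0.4 kcal/mol, and eight of ten lie between -0.2 kcal/mol and +1.1 kcal/mol: this step lies inside that span. The class's median move, +0.4 kcal/mol, is small: what counts on a next step of this class computed alike is the allowance: the barrier at M06-2X/def2-TZVP with the median added came within 0.7 kcal/mol of the barrier at ωB97M-V/def2-TZVP in eight of ten or more of these steps. On this step itself 57.3 kcal/mol with the median added gives 57.7 kcal/mol, 0.2 kcal/mol from the 57.5 kcal/mol at ωB97M-V/def2-TZVP: within that allowance; taken as it is, the barrier at M06-2X/def2-TZVP misses that at ωB97M-V/def2-TZVP by 0.2 kcal/mol; this step is itself among the 71 steps counted.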